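In `Fc1ccccc1/[CH:3]=[CH:9]\[CH2:7][N:5]=[N+:6]=[N-:2]>>Fc1ccccc1[C@@H:3]([N:2]=[N+:6]=[N-:5])[CH:9]=[CH2:7]` the bonds to be made and broken are N2-C3, which forms, and N5-C7, which breaks. The step drawn here, read from left to right, is a [3,3]-sigmatropic shift of an allylic azide (Winstein rearrangement). The reactant `[N-:2]=[N+:6]=[N:5][CH2:7]/[CH:9]=[CH:3]\c1ccccc1F` is an open-chain allylic azide built on the three-carbon unit C3, C9, C7. C3 and C9 are joined by a double bond and each carries one hydrogen; the aryl ring on C3 and the methylene carbon C7 on C9 stand cis across that double bond. The aryl ring is a benzene ring with a fluorine on the carbon next to the one bonded to C3. C7 holds the azide through N5, the inner end of the nitrogen chain N5, N6, N2; N6 carries a formal positive charge and the terminal N2 a formal negative charge. The product is `[CH2:7]=[CH:9][C@H:3]([N:2]=[N+:6]=[N-:5])c1ccccc1F`. C9-C3 drops to a single bond and C7-C9 rises to a double bond, and C7 is now the terminal methylene of a vinyl group on C3. C3 is a stereocentre bearing hydrogen, the fluorinated ring, the vinyl group and the azide through N2, and the formal negative charge stands on the terminal N5. Geometries from B3LYP-D3(BJ)/def2-SVP; on them electronic energies in the gas phase, barriers from the reactant at its lowest located minimum. The barrier of this step: 30.7 kcal/mol at B3LYP/def2-SVP; 27.9 kcal/mol at B3LYP-D3(BJ)/def2-SVP; the move, -2.8 kcal/mol. In its class, 141 steps computed alike, the same change comes to -2.5 kcal/mol in the median and to between -3.1 kcal/mol and -1.7 kcal/mol in eight of ten: this step lies inside that span. For a next step computed alike expect the barrier at B3LYP-D3(BJ)/def2-SVP within 0.8 kcal/mol of its barrier at B3LYP/def2-SVP plus the class's median: the sum lay that near in eight of ten or more of the steps counted. Left as it stands, this step's 30.7 kcal/mol at B3LYP/def2-SVP lies 2.8 kcal/mol from its barrier at B3LYP-D3(BJ)/def2-SVP; the sum comes to 28.2 kcal/mol with the median, 0.3 kcal/mol away: within the allowance. This step is itself among the 141 steps counted.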